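`CC(=O)[N-:1]/[N+:2](C)=[N:7]/C.C/[CH:9]=[CH:3]/CC#N>>CC(=O)[N:1]1[N:2](C)[N:7](C)[C@H:3](CC#N)[C@H:9]1C`

`CC(=O)[N-:1]/[N+:2](C)=[N:7]/C.CO/[CH:3]=[CH:9]/C>>CO[C@@H:3]1[N:7](C)[N:2](C)[N:1](C(C)=O)[C@H:9]1C`

The pair shown is made of two reactions of a single class: from left to right as drawn, a 1,3-dipolar cycloaddition of an azimine to an alkene each time.

The cyanomethyl member and the methoxy member start from the same azimine, a chain of three nitrogens: N1 carries the acetyl group and the negative charge, N2 carries a methyl group and the positive charge, and N7 carries a methyl group, with a double bond between N2 and N7. Each alkene has its double bond between C3 and C9, and C9 carries a methyl group. These two separate molecules make up the left-hand side of each reaction. The right-hand side is one molecule, a five-membered ring of three nitrogens and two carbons, with the formal charges gone. Two bonds are new there: N7-C3 and N1-C9. N7-N2 drops to a single bond, and C3-C9 drops to a single bond. The one group that is changed sits on C3, an atom whose bonds change, on both sides of each reaction. In the cyanomethyl member, its methylene carbon is bonded to C3, so the cyano group stands one atom away from C3. In the methoxy member, the oxygen is bonded directly to C3.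

Which member has the lower, that is the more negative, reaction energy is said only for differences above 1.0 kcal/mol; the reaction energies compared are electronic ones, from the single level B3LYP-D3(BJ)/def2-SVP; the same structures, those optimised in the gas phase, are used in both media; a reaction energy is, for both members, the difference between the separate, relaxed molecules of the two sides, left-hand side subtracted from right-hand side.

The cyanomethyl member has a reaction energy of -48.0 kcal/mol in the gas phase, the methoxy member one of -44.8 kcal/mol; the difference comes to 3.2 kcal/mol, and the lower value belongs to the cyanomethyl member.

In a conductor-like polarizable continuum model of acetonitrile, -43.4 kcal/mol is computed as the reaction energy of the cyanomethyl member, -41.2 kcal/mol as that of the methoxy member: a difference of 2.2 kcal/mol, and the cyanomethyl member lies lower.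

On paper, the methoxy member's reaction forwards and the cyanomethyl member's backwards add up to an exchange, whose energy is the methoxy member's reaction energy less the cyanomethyl member's.

As the medium changes, the cyanomethyl member's reaction energy shifts by +4.6 kcal/mol, the methoxy member's by +3.6 kcal/mol; the difference between the two changes by 1.0 kcal/mol, from +3.2 kcal/mol to +2.2 kcal/mol.

From 214 reactions of this class 289 pairs were formed and counted: a pair's difference changes by a median of 1.0 kcal/mol, against 6.1 kcal/mol for a reaction energy alone, both as sizes; in eight pairs out of ten the change is 1.7 kcal/mol or less; 224 pairs can be ranked in the gas phase, and in the conductor-like model of acetonitrile the ranking is unchanged in 193, reversed in 1 and lost, as too close, in 30; that count includes this pair.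

For a pair of the class that was not counted, estimate the difference in the conductor-like model of acetonitrile by the one in the gas phase; eight times out of ten the two lie within 1.7 kcal/mol; the ranking is kept in 193 of 224 ranked pairs; the 1.0 kcal/mol of a difference compares with 6.1 kcal/mol for a reaction energy on its own: at least double; the accuracy of the continuum model is not what these counts test.

For this pair the rule is off by 1.0 kcal/mol, a miss within the 1.7 kcal/mol that covers eight pairs in ten; and the cyanomethyl member keeps the lower reaction energy from the gas phase to the conductor-like model of acetonitrile.

How often such an estimate holds was counted on some computed cases of the class; for further cases it may hold less often.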